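The forecaster thought first of the four-membered ring on the left of this drawing. The step as drawn is `C[C@@H:1]1[C:6](=O)[CH:3]=[C:8]1C1OCCO1>>C/[CH:1]=[C:8](\C1OCCO1)[CH:3]=[C:6]=O`. As drawn, from left to right, this step is an electrocyclic ring opening of a cyclobutenone to a vinylketene. In the ring of the reactant, C1 carries the methyl group and a hydrogen, C6 is the carbonyl carbon, and C3 is doubly bonded to C8, which carries the dioxolane ring. Reading across the arrow, C6-C1 breaks, C8-C1 rises to a double bond, C6-C3 rises to a double bond and C3-C8 drops to a single bond. On the right the four-membered ring is gone. C1 keeps its methyl group and its hydrogen at one end of an open chain, and C6 stands between C3 and the oxygen, doubly bonded to each. The dioxolane ring stays on C8, and none of its own bonds changes in the drawing.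

The forecaster reasoned that the methyl group on C1 would act as a weak donor at the breaking carbon. It thought this group should ease the barrier by a small amount. The forecaster judged that the acetal ring on C8 should change the barrier very little, because it would stand apart from the breaking bond. The forecaster concluded that the barrier should come out a bit under that of a ring lacking the methyl group. The forecaster pictured the ring bond as clearly stretched at the transition state. It expected the pi system to be partly reorganised at that point. The forecaster concluded that the transition state should lie close to neither end of the path and should be central.

Now the calculation. For all the energies that come, barriers are counted from the reactant at its lowest located minimum; unless something else is named they are given in enthalpy, in the gas phase, at ωB97M-V/def2-TZVP//B3LYP-D3(BJ)/def2-SVP. Over the whole step the calculation gives a reaction energy of -3.0 kcal/mol in enthalpy between the separate, relaxed molecules of the two sides at ωB97M-V/def2-TZVP//B3LYP-D3(BJ)/def2-SVP in the gas phase. For the climb out of the reactant it gives a barrier in enthalpy above the reactant at its lowest located minimum at ωB97M-V/def2-TZVP//B3LYP-D3(BJ)/def2-SVP in the gas phase that comes to 26.5 kcal/mol. The blind forecast of 26.0 kcal/mol for the barrier in enthalpy above the reactant at its lowest located minimum at ωB97M-V/def2-TZVP//B3LYP-D3(BJ)/def2-SVP in the gas phase came out 0.5 kcal/mol too low, which counts as a hit.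

The saddle point itself is a true one, with a single imaginary frequency of 577i cm-1. The ring bond that breaks is the next thing to look at, and the optimised structures have a C6-C1 distance of 1.57 Å at the reactant end of the path and a C6-C1 distance of 2.09 Å at the transition state. The forecast of 2.10 Å for C6-C1 came out 0.01 Å too long, which counts as a hit.

What remains is how the electrons and the other bonds stand at that point. For these questions, by bond order is meant the Wiberg bond order in the IAO basis, by charge the IAO charge, at B3LYP-D3(BJ)/def2-SVP. The two carbons of the breaking bond begin with C6 with a charge of 0.38 e at the reactant end of the path and C1 with a charge of -0.15 e. At the saddle point the computed structure has C6 with a charge of 0.38 e at the transition state and C1 with a charge of -0.20 e.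

The breaking bond itself shows a C6-C1 bond order of 0.44, and C6-C1 has covered 55% of the way to its product bond order. The other ring bonds show a C6-C3 bond order of 1.33, a C8-C1 bond order of 1.31 and a C3-C8 bond order of 1.40. Along the path the bonds change in one stage. The blind forecast that the transition state would be central holds: the saddle point is central.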